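Look at what sits around the reacting atoms in this reaction: `[BH3-:3][NH3+:7].c1ccc(/[CH:4]=[N:1]/c2ncco2)cc1>>[BH2:3][NH2:7].c1ccc([CH2:4][NH:1]c2ncco2)cc1`. As drawn, from left to right, this step is a transfer of two hydrogens from an amine borane to an imine. What does the amine borane `[BH3-:3][NH3+:7]` bring? B3 and N7 are joined by a single bond. B3 carries three hydrogens, H3 among them, and a negative formal charge; N7 carries three hydrogens, H7 among them, and a positive formal charge. Taken whole, the molecule is neutral. And the imine `[CH:4](=[N:1]\c1ncco1)/c1ccccc1`? Its C4 carries one hydrogen and a phenyl ring, and a double bond joins it to N1. N1 carries no hydrogen; its other neighbour is an oxazole ring. That ring has five members: one oxygen, one nitrogen and three carbons. The ring carbon bonded to N1 stands between the ring oxygen and the ring nitrogen. No bond inside either ring changes in this step. So you can keep your eye on four heavy atoms, B3, N7, C4 and N1, and on the two hydrogens H7 and H3.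

Now, which bonds change? You can pair them by hydrogen. H7 passes from one nitrogen to the other: H7-N7 breaks and H7-N1 forms. H3 passes from boron to carbon: B3-H3 breaks and H3-C4 forms. C4-N1 drops to a single bond. What is new on the right? C4 now bears two hydrogens beside its phenyl ring, and N1 bears one hydrogen beside its oxazole ring. B3 and N7, still joined, each bear two hydrogens, and neither carries a formal charge as drawn.

The geometries come from B3LYP-D3(BJ)/def2-SVP; the barriers, electronic energies in the gas phase, count from the separated molecules. 3.3 kcal/mol at B3LYP-D3(BJ)/def2-SVP, 8.6 kcal/mol at ωB97M-V/def2-TZVP: this step's barrier moves by +5.3 kcal/mol between the two. Eight of ten of the 52 steps of its class computed alike show a move between +6.5 kcal/mol and +8.6 kcal/mol, with a median of +7.1 kcal/mol: this step lies under the lower end of that span. A next step of this class computed alike: its barrier at B3LYP-D3(BJ)/def2-SVP plus the class's median, give or take 1.5 kcal/mol, is what to expect at ωB97M-V/def2-TZVP: it held in eight of ten or more of these steps. This step's own sum, 10.4 kcal/mol, misses its barrier at ωB97M-V/def2-TZVP by 1.8 kcal/mol: more than the allowance; without the median added the miss is 5.3 kcal/mol; this step is itself among the 52 steps counted.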